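Take `CC(C)(C(F)(F)F)[C:7]#[CH:8].C[S:2][OH:9]>>CC(C)(C(F)(F)F)[C:7](=[CH2:8])[S@@:2](C)=[O:9]`: the bonds to make are C8-H9 and C7-S2, and the bond to break is O9-H9. As drawn, from left to right, this step is a syn addition of a sulfenic acid to an alkyne over five centres, giving the vinyl sulfoxide.

Look at what each partner brings. The sulfenic acid has a methyl group on S2, and its one acidic hydrogen, H9, sits on O9. In the alkyne, C8 is the terminal carbon with its own hydrogen, while C7 carries a quaternary carbon bearing two methyl groups and a trifluoromethyl group. So H9 has to travel from oxygen to the terminal carbon, sulfur has to reach the inner carbon, and O9 stays on S2. In the product `[CH2:8]=[C:7]([S@@:2](C)=[O:9])C(C)(C)C(F)(F)F`, C7 carries sulfur, the quaternary carbon and a double bond to C8, which now has two hydrogens.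

As someone planning a reaction, I have three questions. How high is the barrier? How much energy does the step give back? And how far do those two numbers differ from one level of theory to another?

The saddle point and the minima on both sides were optimised at B3LYP-D3(BJ)/def2-SVP, and the other levels are single points on those structures. The setting, unless another is named: electronic energy, B3LYP-D3(BJ)/def2-SVP, the gas phase, with a barrier measured from the separated molecules.

The calculation opens with a barrier that comes to 6.9 kcal/mol above the separated molecules, in electronic energy at B3LYP-D3(BJ)/def2-SVP in the gas phase. The energy balance of the step is a reaction energy that comes to -25.4 kcal/mol between the separate, relaxed molecules of the two sides, in electronic energy at B3LYP-D3(BJ)/def2-SVP in the gas phase.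

Next comes a change of basis set alone. This single point gives a barrier that comes to 9.2 kcal/mol above the separated molecules, in electronic energy at B3LYP-D3(BJ)/def2-TZVP//B3LYP-D3(BJ)/def2-SVP in the gas phase. From B3LYP-D3(BJ)/def2-SVP to B3LYP-D3(BJ)/def2-TZVP//B3LYP-D3(BJ)/def2-SVP the barrier, counted from the separated molecules, rises by 2.3 kcal/mol; both barriers are in electronic energy in the gas phase. The energy balance now stands at a reaction energy that comes to -29.0 kcal/mol between the separate, relaxed molecules of the two sides, in electronic energy at B3LYP-D3(BJ)/def2-TZVP//B3LYP-D3(BJ)/def2-SVP in the gas phase.

The last change swaps the functional and keeps the basis set of the previous level. Here the step shows a barrier that comes to 13.1 kcal/mol above the separated molecules, in electronic energy at ωB97M-V/def2-TZVP//B3LYP-D3(BJ)/def2-SVP in the gas phase. Its energy balance is a reaction energy that comes to -27.8 kcal/mol between the separate, relaxed molecules of the two sides, in electronic energy at ωB97M-V/def2-TZVP//B3LYP-D3(BJ)/def2-SVP in the gas phase. From B3LYP-D3(BJ)/def2-SVP to ωB97M-V/def2-TZVP//B3LYP-D3(BJ)/def2-SVP the barrier, counted from the separated molecules, rises by 6.2 kcal/mol; both barriers are in electronic energy in the gas phase.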